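A methoxy group and a trifluoromethyl group sit on the two carbons flanking the central carbon of the cation in `C[O:1][C:8](=[CH2:6])[C:3](=[OH+])[C:7](C(F)(F)F)=[CH2:2]>>C[O:1][C+:8]1[CH2:6][CH2:2][C:7](C(F)(F)F)=[C:3]1O`. The step drawn here, read from left to right, is a Nazarov cyclisation. In the reactant, C3 is that central carbon: it carries a doubly bonded oxygen, and this oxygen bears a hydrogen and the formal positive charge. C3 has two carbon neighbours, C8 and C7. C8 bears the methoxy group through O1 and is doubly bonded to the methylene carbon C6. C7 bears the trifluoromethyl group and is doubly bonded to the methylene carbon C2. The atoms C6, C8, C3, C7 and C2 form an open chain of five carbons with a methylene carbon at each end. These two ends, C6 and C2, are the atoms that meet. The one bond that forms is C6-C2, and it closes the chain into a ring of five carbons. In the same step, C6-C8 drops to a single bond, C7-C2 drops to a single bond, and C3-C7 rises to a double bond. The new ring of the product holds two adjacent methylene carbons, C6 and C2, and a double bond between C3 and C7. C3 now bears a neutral hydroxyl group, and C7 keeps the trifluoromethyl group. The formal positive charge has left the oxygen and stands on C8, the ring carbon that bears the methoxy group. Counted from the reactant at its lowest located minimum: electronic energies, gas phase, geometries from B3LYP-D3(BJ)/def2-SVP throughout. This step's barrier is 16.2 kcal/mol at B3LYP-D3(BJ)/def2-SVP and 15.0 kcal/mol at B3LYP-D3(BJ)/def2-TZVP: it moves by -1.2 kcal/mol. For that change the class's median is -0.4 kcal/mol over 130 steps computed alike; eight of ten lie between -1.5 kcal/mol and +0.2 kcal/mol; this step lies inside that span. Between B3LYP-D3(BJ)/def2-SVP and B3LYP-D3(BJ)/def2-TZVP the class's median move is small, -0.4 kcal/mol: on a next step of this class computed alike it is the allowance that counts: 1.1 kcal/mol around the barrier at B3LYP-D3(BJ)/def2-SVP with the median added, as in eight of ten or more of these steps. For this step the sum is 15.8 kcal/mol and the barrier at B3LYP-D3(BJ)/def2-TZVP 15.0 kcal/mol: 0.8 kcal/mol apart, within the allowance; with nothing added the two barriers lie 1.2 kcal/mol apart; this step is one of the 130 steps counted.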